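`CC(C)C[N+:4]([C-:7](C)[CH:2]=[CH2:3])=[CH2:5]`

The bond to be made is C5-C3, and the step is drawn as `CC(C)C[N+:4]([C-:7](C)[CH:2]=[CH2:3])=[CH2:5]>>CC(C)C[N:4]1[C:7](C)=[CH:2][CH2:3][CH2:5]1`. No bond comes apart completely in the drawing; the work lies in moving double bonds along the chain. On the left, N4 carries the positive charge and C7 the negative one. C7 holds a methyl group and the vinyl unit C2-C3, while N4 holds the isobutyl group and the methylene end C5. As drawn, N4-C5 drops to a single bond. C7-C2 rises to a double bond. C2-C3 drops to a single bond. Both formal charges are gone on the right, where the nitrogen is neutral. The product `CC1=CCCN1CC(C)C` is a five-membered ring holding one nitrogen, with its double bond starting at the carbon next to that nitrogen. As drawn, from left to right, this step is a 1,5-electrocyclisation of a C-vinyl azomethine ylide.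

Anyone planning around this step has plain questions. How high is the barrier to closing C5-C3? From what point is that barrier counted? How far does the number move when the method changes on the same geometries, and how far when a continuum solvent is added?

For the energies that come next, what follows is electronic energy at ωB97M-V/def2-TZVP on geometries from B3LYP-D3(BJ)/def2-SVP in the gas phase, with each barrier counted from the reactant at its lowest located minimum, wherever nothing else is named. The calculation gives an 11.2 kcal/mol barrier above the reactant at its lowest located minimum, in electronic energy at ωB97M-V/def2-TZVP//B3LYP-D3(BJ)/def2-SVP in the gas phase. A second starting point is the minimum at the reactant end of the path. The same saddle point, counted from there, carries a 5.5 kcal/mol barrier above the minimum at the reactant end of the path, in electronic energy at ωB97M-V/def2-TZVP//B3LYP-D3(BJ)/def2-SVP in the gas phase.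

Now keep the geometries as they stand and swap only the method. The barrier in electronic energy above the reactant at its lowest located minimum in the gas phase, always with the saddle point and the minima on both sides as optimised at B3LYP-D3(BJ)/def2-SVP, comes to 12.8 kcal/mol at B3LYP-D3(BJ)/def2-SVP, 12.1 kcal/mol at B3LYP/6-31G(d), 11.9 kcal/mol at M06-2X/6-31G(d), 13.6 kcal/mol at M06-2X/def2-TZVP and 11.2 kcal/mol at ωB97M-V/def2-TZVP. Each swap can also be read against the method that made the geometries. Set against B3LYP-D3(BJ)/def2-SVP, B3LYP/6-31G(d)//B3LYP-D3(BJ)/def2-SVP moves the barrier, counted from the reactant at its lowest located minimum, by 0.7 kcal/mol: the two values count as about the same; both barriers are in electronic energy in the gas phase. Next in line, set against B3LYP-D3(BJ)/def2-SVP, M06-2X/6-31G(d)//B3LYP-D3(BJ)/def2-SVP moves the barrier, counted from the reactant at its lowest located minimum, by 0.9 kcal/mol: the two values count as about the same; both barriers are in electronic energy in the gas phase. The third swap is this one: set against B3LYP-D3(BJ)/def2-SVP, M06-2X/def2-TZVP//B3LYP-D3(BJ)/def2-SVP moves the barrier, counted from the reactant at its lowest located minimum, by 0.8 kcal/mol: the two values count as about the same; both barriers are in electronic energy in the gas phase.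

The surroundings come at the end, with two continuum treatments for each of two solvents. Going from the gas phase to a conductor-like polarizable continuum model of acetonitrile at B3LYP-D3(BJ)/def2-SVP, in electronic energy, moves the barrier, counted from the reactant at its lowest located minimum, by 0.1 kcal/mol: the two values count as about the same. The second treatment of that solvent stands beside it: going from the gas phase to the SMD (solvation model based on density) continuum model of acetonitrile at B3LYP-D3(BJ)/def2-SVP, in electronic energy, moves the barrier, counted from the reactant at its lowest located minimum, by 0.5 kcal/mol: the two values count as about the same. The other solvent goes through the same pair. Going from the gas phase to a conductor-like polarizable continuum model of toluene at B3LYP-D3(BJ)/def2-SVP, in electronic energy, moves the barrier, counted from the reactant at its lowest located minimum, by 0.0 kcal/mol: the two values count as about the same. With its second treatment, going from the gas phase to the SMD (solvation model based on density) continuum model of toluene at B3LYP-D3(BJ)/def2-SVP, in electronic energy, moves the barrier, counted from the reactant at its lowest located minimum, by 0.4 kcal/mol: the two values count as about the same.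

That leaves the question of where the ring closure leads. The step has a -51.6 kcal/mol reaction energy between the minima at the two ends of the path, in electronic energy at ωB97M-V/def2-TZVP//B3LYP-D3(BJ)/def2-SVP in the gas phase. It also shows a -44.4 kcal/mol reaction energy between the minima at the two ends of the path, in electronic energy at B3LYP-D3(BJ)/def2-SVP in the gas phase.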